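How high is the barrier for this step, `c1c([c:3]c(cc1S(=O)(=O)NC1CCCC1)-c1[nH]c(sc1)=O)N(C(C1CC1)=O)C[CH:2]=[CH2:4]>>s1c(=O)[nH]c(c1)-c1[c:3]2[C@@H:2](CN(C(=O)C3CC3)c2cc(c1)S(=O)(NC1CCCC1)=O)[CH2:4]`?

How near do C3 and C2 stand at the transition state? We will reach that answer, and yours, from the drawn structures.

In kind, the step is a closure of a five-membered ring by an aryl radical at an allyl group.

Look at the left side of the drawing. C3 is a carbon of the six-membered carbon ring, and it carries an open valence and no hydrogen. One neighbour of C3 bears the amide nitrogen. The other neighbour bears the ring that holds sulfur and nitrogen. The same carbon ring also carries a sulfonamide group with a cyclopentyl ring on its nitrogen. The amide nitrogen holds the cyclopropyl carbonyl group and the allyl group, whose double bond joins C2, the inner carbon, to C4, the methylene end.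

Now look at the right side. C2-C3 is the one new bond drawn. C4-C2 falls to a single bond, and the open valence now stands on C4, outside the new ring.

How long is the forming bond at the saddle point, and what does C4-C2 look like there? The calculation places C2-C3 at 2.29 Å at the saddle point, with a C4-C2 separation of 1.35 Å in the transition state. Beside these stand C4-C2 at 1.33 Å at the reactant end of the path and C4-C2 at 1.49 Å at the product end. The closed ring carries C2-C3 at 1.52 Å at the end of the path.

Now for your question about energy. For what comes next, the scale is gas-phase electronic energy, from the path's first minimum. OrbMol v2 (a neural network potential) gave the geometries and energies. How high is the climb? This ring closure has a barrier that comes to 3.9 kcal/mol. And where does the step come out? The calculation puts it at a -33.0 kcal/mol reaction energy between the two end minima. The path was followed from one starting conformer. The potential was built to copy ωB97M-V/def2-TZVPD.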